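`C[SiH:8](C)[CH2:3]/[CH:5]=[CH:6]/c1ccc(Cl)cc1>>C[SiH:8](C)[C@@H:6](c1ccc(Cl)cc1)[CH:5]=[CH2:3]`

`CC(C)(C)/[CH:6]=[CH:5]/[CH2:3][SiH:8](C)C>>CC(C)(C)[C@H:6]([SiH:8](C)C)[CH:5]=[CH2:3]`

Each of the two reactions drawn here, read from left to right, is a 1,3-silyl shift of an allylsilane.

One group separates the two structures: the 4-chlorophenyl member has a benzene ring with chlorine para to the point of attachment on C6, and the tert-butyl member has a tert-butyl group on that same carbon. The rest of the two starting materials is identical. Si8 carries two methyl groups and one hydrogen, and it is bonded to the methylene carbon C3. C3 is joined to C5, and C5 is double-bonded to C6, with the double bond drawn trans. In both reactions, Si8-C6 forms and Si8-C3 breaks, which puts the silicon on the opposite end of the three-carbon chain. C5-C6 drops to a single bond, and C3-C5 rises to a double bond. The changed group therefore sits directly on a reacting atom, C6, which gains a bond to silicon. That group stays attached to C6 throughout, and the two methyl groups and the hydrogen stay on Si8. Each product has a terminal vinyl group made up of C3 and C5. In each product, C6 is a stereocentre bearing hydrogen, Si8, C5 and the changed group, and it is drawn as a single configuration.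

For either member a barrier is the height above the reactant at its lowest located minimum; the energies in both media rest on the geometries optimised in the gas phase; all barriers here are electronic energies from one level, B3LYP-D3(BJ)/def2-SVP; which barrier is the lower is said only for gaps over 1.0 kcal/mol.

In the gas phase one finds a barrier of 48.2 kcal/mol for the 4-chlorophenyl member and of 52.1 kcal/mol for the tert-butyl member: the 4-chlorophenyl member has the lower barrier, by 3.9 kcal/mol.

For the 4-chlorophenyl member the barrier in a conductor-like polarizable continuum model of acetonitrile is 46.6 kcal/mol, for the tert-butyl member it is 51.6 kcal/mol; between the two lies a gap of 5.0 kcal/mol, the 4-chlorophenyl member being the lower.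

With the change of medium the 4-chlorophenyl member's barrier moves by -1.6 kcal/mol and the tert-butyl member's by -0.5 kcal/mol; the gap between the two, counted as the tert-butyl member's barrier less the 4-chlorophenyl member's, changes from +3.9 kcal/mol to +5.0 kcal/mol, by 1.1 kcal/mol.

With 245 pairs of 186 reactions of this class counted, 1.1 kcal/mol is the median size of a barrier's move and 0.3 kcal/mol that of a gap's; eight of ten gaps move by 0.9 kcal/mol or less; 158 of the pairs have a gap that is called in the gas phase: in the conductor-like model of acetonitrile the order is kept in 152 of these, turned round in none and too close to call in 6; this pair is among those counted.

Should a further pair of this class come up, take the gap in the gas phase as the estimate of the gap in the conductor-like model of acetonitrile, usually to within 0.9 kcal/mol; against a gap's 0.3 kcal/mol, a barrier's own median move is 1.1 kcal/mol: twice as much or more; what is counted is what the change of medium does to a pair's gap, not the error of the continuum model.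

Here the gap moves by 1.1 kcal/mol, which is beyond the allowance of 0.9 kcal/mol; the pair's order holds: the 4-chlorophenyl member has the lower barrier in the gas phase and in the conductor-like model of acetonitrile.

How often such an estimate holds was counted on some computed cases of the class; for further cases it may hold less often.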